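`FC(F)[C:8]#[N+:5][S-:6].C[C:4](C)=[CH:9]c1ncco1>>C[C:4]1(C)[C:8](C(F)F)=[N:5][S:6][C@@H:9]1c1ncco1`

`FC(F)[C:8]#[N+:5][S-:6].C[C:4](C)=[CH:9]C=O>>C[C:4]1(C)[C:8](C(F)F)=[N:5][S:6][C@H:9]1C=O`

One class holds both reactions shown: taken from left to right as drawn, either one is a 1,3-dipolar cycloaddition of a nitrile sulfide to an alkene.

The single change between the two structures is the group on C9: the oxazol-2-yl member carries an oxazol-2-yl group there, the formyl member a formyl group. In each member the left-hand side holds two separate molecules. One is the same in both: the nitrile sulfide, a chain of C8, N5 and S6 with a difluoromethyl group on C8, a formal positive charge on N5 and a formal negative charge on S6. The other is the alkene, with the double bond C4-C9, two methyl groups on C4, and on C9 a hydrogen and the group that varies. The right-hand side of each member is one molecule with a five-membered ring. Around that ring the atoms stand in the order C4, C8, N5, S6, C9. Two bonds appear on the right-hand side that the left-hand side lacks: C8-C4 forms and S6-C9 forms. C4-C9 drops to a single bond. C8-N5, a triple bond on the left-hand side, is a double bond on the right-hand side, and the formal charges on N5 and S6 are gone. The changed group sits directly on C9, an atom whose bonds change: on the left-hand side on an alkene carbon, on the right-hand side on the ring carbon between S6 and C4.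

Which member has the lower, that is the more negative, reaction energy is said only for differences above 1.0 kcal/mol; the structures of reactants and products were optimised once, at B3LYP-D3(BJ)/def2-SVP, and both levels use them; a reaction energy is, for both members, the difference between the separate, relaxed molecules of the two sides, left-hand side subtracted from right-hand side; neither the kind of energy nor the medium changes: each number is an electronic reaction energy in the gas phase.

The oxazol-2-yl member has a reaction energy of -49.9 kcal/mol at M06-2X/def2-TZVP, the formyl member one of -51.2 kcal/mol; the formyl member's reaction energy is the lower of the two, by 1.3 kcal/mol.

Taken at ωB97M-V/def2-TZVP, the reaction energy is -56.3 kcal/mol in the oxazol-2-yl member's case and -56.6 kcal/mol in the formyl member's: too close to call, the difference being 0.3 kcal/mol.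

The difference, the formyl member's reaction energy less the oxazol-2-yl member's, is itself a reaction energy: that of a formal exchange, the formyl member's reaction run forwards and the oxazol-2-yl member's run backwards.

The step from M06-2X/def2-TZVP to ωB97M-V/def2-TZVP changes the reaction energy of the oxazol-2-yl member by -6.4 kcal/mol and that of the formyl member by -5.4 kcal/mol; the difference reads -1.3 kcal/mol at M06-2X/def2-TZVP and -0.3 kcal/mol at ωB97M-V/def2-TZVP and so changes by 1.0 kcal/mol.

In this class, where 1,131 pairs of 621 reactions are counted, the median sizes are 6.0 kcal/mol for the shift of a reaction energy and 0.4 kcal/mol for the change of a difference; in eight pairs out of ten the change stays at 0.8 kcal/mol or less; a lower member is named at M06-2X/def2-TZVP in 890 pairs; at ωB97M-V/def2-TZVP that member stays lower in 823, gives way in none, and the call is too close in 67; that count includes this pair.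

If a further pair from the class is to be judged, no correction is applied: the difference at M06-2X/def2-TZVP is taken over at ωB97M-V/def2-TZVP, and eight times out of ten that misses by 0.8 kcal/mol or less; the lower member stays the lower in 823 of 890 pairs that can be ranked; for a single reaction energy the median shift is 6.0 kcal/mol, two times the difference's 0.4 kcal/mol or more; agreement between the two settings is counted; the accuracy of either level is a separate matter.

Carried over unchanged, this pair's difference would be off by 1.0 kcal/mol, outside the 0.8 kcal/mol allowed; the ranking that can be given at M06-2X/def2-TZVP, with the formyl member lower, is too close to call at ωB97M-V/def2-TZVP.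

How often such an estimate holds was counted on some computed cases of the class; for further cases it may hold less often.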